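The groups at the reacting atoms can be read off the reaction as drawn, `C[C:1](C(=[OH+])/[CH:8]=[CH:5]/C)=[CH2:6]>>C[C+:1]1C(O)=[CH:8][C@H:5](C)[CH2:6]1`. The carbon chain of the reactant runs from C6 through C1 to a central carbon, and on through C8 to C5. C6 is a methylene end: it carries two hydrogens and a double bond to C1. C1 carries a methyl group and is joined on its other side to the central carbon. That central carbon bears the oxygen through a double bond, and the oxygen carries one hydrogen and the formal positive charge. On the other side of the central carbon stands C8, which has one hydrogen and a double bond to C5. C5 has one hydrogen and a methyl group. The two carbon-carbon double bonds therefore flank the central carbon, and the two ends of this five-carbon stretch differ: C6 bears hydrogens alone, while C5 bears a methyl group.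

As drawn, from left to right, this step is a Nazarov cyclisation.

Between the two sides, C6-C5 forms, a new bond that joins the two ends of that stretch. C6-C1 drops to a single bond, and C8-C5 drops to a single bond. Among the bonds of the drawn structures, none is severed outright. The product is a five-membered carbocycle made up of C1, the central carbon, C8, C5 and C6. In it, the central carbon carries a neutral hydroxyl group through a single bond and has a double bond to C8, which keeps its one hydrogen. The formal positive charge now stands on C1, which keeps its methyl group and is bonded to C6 and to the central carbon. C6 is a ring methylene between C1 and C5. C5 carries its methyl group and one hydrogen, and it is drawn as a stereocentre of defined configuration. How far has C6-C5 come at the saddle point of this step, and where does this step stand among its class?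

At B3LYP-D3(BJ)/def2-SVP in the gas phase: electronic energies, counted from the minimum at the reactant end of the path; a bond's progress is the share made of its change in Wiberg bond order between the path's two ends. The barrier comes to 15.9 kcal/mol, the reaction energy to -5.7 kcal/mol. The saddle point in numbers: C6-C5 2.12 Å (bond order 0.43). 41%: so far the forming bond has come at the saddle point; over 134 steps of the class, computed alike, the median is 40%, and the middle eight tenths run from 33% to 50%: this step lies inside that span. Cut in two at their median reaction energy, -5.8 kcal/mol, these steps part so: the half with the lower reaction energies has its saddle points at a median of 36%, the other half at 46%: in this class the bonds have come less far at the saddle points of the steps with the lower reaction energies; this step is of the half with the higher reaction energies. Beside two other classes computed alike, from the most downhill on, each with its median reaction energy and the median of how far the bonds have come at its saddle points: 281 steps of the kind a 1,3-dipolar cycloaddition of a nitrile imine to an alkene: -56.1 kcal/mol, 23%; 131 steps of the kind a transfer of two hydrogens from formic acid to a carbonyl group, drawn as one step: -17.1 kcal/mol, 42%; this step's own class, 134 steps: -5.8 kcal/mol, 40%. In this step's class the bonds have come within 10 points of the class's median in eight of ten or more of the steps: so much to allow for on a next step of the class; less far the lower that next step's reaction energy.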